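`FC(F)[C:2]#[N+:5][S-:6].CC(C)(C)[C:1]#[CH:8]`

Which bonds have to be made and which broken: C2-C8 and S6-C1, and is any bond lost? Read the reaction as drawn: `FC(F)[C:2]#[N+:5][S-:6].CC(C)(C)[C:1]#[CH:8]>>CC(C)(C)[c:1]1[s:6][n:5][c:2](C(F)F)[cH:8]1`. As drawn, from left to right, this step is a 1,3-dipolar cycloaddition of a nitrile sulfide to an alkyne.

What do you have on the left? The nitrile sulfide is `FC(F)[C:2]#[N+:5][S-:6]`: C2 carries a difluoromethyl group and is triple-bonded to N5, and N5, with a formal positive charge, is bonded to S6, with a formal negative charge. Its partner is `[CH:8]#[C:1]C(C)(C)C`, a terminal alkyne: C8 carries one hydrogen, C1 carries a tert-butyl group, and the triple bond C8-C1 joins them. And on the right? You have one molecule, `CC(C)(C)[c:1]1[cH:8][c:2](C(F)F)[n:5][s:6]1`, an isothiazole with no formal charges, whose five-membered ring runs through S6, N5, C2, C8 and C1. Two bonds are new: C2-C8 joins the carbon bearing the difluoromethyl group to the carbon bearing the hydrogen, and S6-C1 joins the sulfur to the carbon bearing the tert-butyl group. Which bonds are gone? None outright: C2-N5 and C8-C1, triple on the left, are ring bonds on the right.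

The energies are electronic, in the gas phase; a reaction energy is the difference between the separate, relaxed molecules of the two sides; the geometries come from B3LYP-D3(BJ)/def2-SVP and stay the same at both levels. From B3LYP-D3(BJ)/def2-SVP to B3LYP-D3(BJ)/def2-TZVP this step's reaction energy goes from -90.5 kcal/mol to -87.6 kcal/mol: the reaction energy shifts by +2.9 kcal/mol. Among the 396 steps counted for this class, the median shift is +3.0 kcal/mol, with eight of ten between +1.8 kcal/mol and +4.3 kcal/mol; among those counted, this step lies inside that span. On a further step of the class, the class's rule gives that step's reaction energy at B3LYP-D3(BJ)/def2-TZVP as the one at B3LYP-D3(BJ)/def2-SVP plus 3.0 kcal/mol, with a margin of 1.3 kcal/mol (how far that span reaches from its median); such a margin covers the move from one level to the other and says nothing of the error left at the second. Applied to this step, the rule turns -90.5 kcal/mol into -87.5 kcal/mol (plus 3.0 kcal/mol), where B3LYP-D3(BJ)/def2-TZVP gives -87.6 kcal/mol, 0.1 kcal/mol away, inside the margin.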